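The bonds to make and break come straight off the drawing: `COC(=O)c1cc[c:7](-[c:2]2[n:1][o:8][c:5](=O)[o:6]2)cn1>>COC(=O)c1cc[c:7]([N:1]=[C:2]=[O:6])cn1.O=[C:5]=[O:8]`. One bond forms, C7-N1, and three break: C7-C2, N1-O8 and C5-O6. The left side is a single molecule, `COC(=O)c1ccc(-c2noc(=O)o2)cn1`: a pyridine ring carrying a methyl ester on one carbon and a five-membered heterocycle on another. The right side is two molecules, `COC(=O)c1ccc(N=C=O)cn1` and `O=C=O`. The step drawn here, read from left to right, is a loss of carbon dioxide from a dioxazolone to an isocyanate (the Lossen type).

Go round the five-membered ring by its labels: C2, N1, O8, C5, O6, and back to C2. C2 is the ring atom that holds the pyridine, through C7-C2. N1 stands between C2 and O8 and carries nothing else. C5 carries a carbonyl oxygen outside the ring, besides O8 and O6. On the pyridine, C7 is a ring carbon with a hydrogen-bearing carbon on each side, and one of those two carbons is bonded to the pyridine nitrogen. The methyl ester sits on the carbon para to C7, and that carbon is also bonded directly to the pyridine nitrogen. Neither neighbour of C7 in the ring carries anything but hydrogen.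

Now the atoms, one at a time. N1 has C2 and O8 as neighbours on the left, and C2 and C7 on the right. C2 has C7, N1 and O6 on the left, and N1 and O6 on the right. O6 has C2 and C5 on the left, and C2 alone on the right. C5 keeps O8 and its carbonyl oxygen.

So the pyridine changes its point of attachment: C7-C2 breaks, C7-N1 forms, and the ring carbon C7 ends up on nitrogen. N1-O8 breaks and C5-O6 breaks, which cuts the five-membered ring in two places. One piece, C5 with O8 and the carbonyl oxygen, leaves as carbon dioxide, and O8-C5 rises to a double bond. The other piece, N1, C2 and O6, stays on the pyridine as a chain, and C2-O6 rises to a double bond. The ester group and the pyridine ring are drawn alike on both sides.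

A bond's progress is the share made of its change in Wiberg bond order from end to end of the path; the energies, electronic, in the gas phase, at B3LYP-D3(BJ)/def2-SVP, count from the minimum at the reactant end of the path. 42.4 kcal/mol is the barrier, -47.6 kcal/mol the reaction energy. The saddle point has C7-N1 at 2.16 Å (bond order 0.15), C7-C2 at 1.53 Å (bond order 0.85), N1-O8 at 1.91 Å (bond order 0.36) and C5-O6 at 2.20 Å (bond order 0.16). On the mean the four forming and breaking bonds have come 45% of their way at the saddle point; the 259 steps of its class computed alike show a median of 45%, eight of ten between 44% and 46%: this step lies at that median. Of these steps the half with a reaction energy of -46.1 kcal/mol or under has its saddle points at a median of 45%, the other half at 45%: within a point of each other: in this class the two halves do not part; this step is of the more downhill half. Its class beside two others computed alike, in the order of their median reaction energies; each gives that median and the median of how far the bonds have come at the saddle points: this step's class, 259 steps: -46.1 kcal/mol, 45%; a four-electron ring opening of a 2H-oxete, 237 steps: -27.4 kcal/mol, 49%; a [3,3]-sigmatropic shift of an allylic azide (Winstein rearrangement), 72 steps: +3.5 kcal/mol, 52%. On a next step of this step's class allow for one point to either side of the class's median: eight of ten or more of its steps lie within that.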